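In `c1cc(-[c:1]2nc[cH:6][n:5][n:8]2)co1.Fc1cccc([C:7]#[CH:3])c1>>Fc1cccc(-[c:7]2[cH:6]cn[c:1](-c3ccoc3)[cH:3]2)c1.[N:8]#[N:5]` two bonds have to form, C6-C7 and C1-C3, and two have to break, C6-N5 and N8-C1. The six-membered ring of `[cH:6]1cn[c:1](-c2ccoc2)[n:8][n:5]1` holds three nitrogen atoms, and its C1 carries the furan ring. In `[CH:3]#[C:7]c1cccc(F)c1` the alkyne carbon C7 carries the fluorophenyl ring, and C3 carries hydrogen. Atoms N5 and N8 leave as `N#N`. What stays behind is the six-membered ring of `Fc1cccc(-[c:7]2[cH:6]cn[c:1](-c3ccoc3)[cH:3]2)c1`, now with one nitrogen atom, and in that ring C3 stands between C1 and C7.

As drawn, from left to right, this step is a Diels-Alder reaction of a triazine or pyridazine with an alkyne in which dinitrogen leaves in the same kinetic step. From the saddle point the path followed at this level leads down to the aromatic ring and dinitrogen and passes the bicyclic adduct's geometry without stopping at a minimum.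

The saddle point of this step and the minima on both sides were optimised at B3LYP-D3(BJ)/def2-SVP, and every other level in this discussion is a single point on those geometries. What remains open can be put as questions. How far does the barrier differ from one level to another? How high is it at each level? What reaction energy belongs to each? Unless something else is named, an energy here is an electronic energy at B3LYP-D3(BJ)/def2-SVP in the gas phase and a barrier is counted from the separated molecules.

Four single-point levels stand beside the geometry's own, and they are best taken one functional and one basis set at a time. The first level to take up shares its basis set with the geometry's own: going from B3LYP-D3(BJ)/def2-SVP to B3LYP/def2-SVP//B3LYP-D3(BJ)/def2-SVP, in electronic energy in the gas phase, raises the barrier, counted from the separated molecules, by 10.0 kcal/mol. The second carries the geometry's own functional over to another basis set: going from B3LYP-D3(BJ)/def2-SVP to B3LYP-D3(BJ)/6-31G(d)//B3LYP-D3(BJ)/def2-SVP, in electronic energy in the gas phase, lowers the barrier, counted from the separated molecules, by 1.5 kcal/mol. The third keeps the original basis set and changes the functional: going from B3LYP-D3(BJ)/def2-SVP to PBE0-D3(BJ)/def2-SVP//B3LYP-D3(BJ)/def2-SVP, in electronic energy in the gas phase, lowers the barrier, counted from the separated molecules, by 3.7 kcal/mol. The fourth differs in both functional and basis set: going from B3LYP-D3(BJ)/def2-SVP to M06-2X/6-311+G(d,p)//B3LYP-D3(BJ)/def2-SVP, in electronic energy in the gas phase, raises the barrier, counted from the separated molecules, by 1.3 kcal/mol.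

Now the barriers themselves, in the same order of levels. The reference point is a barrier of 22.2 kcal/mol at B3LYP-D3(BJ)/def2-SVP in the gas phase, in electronic energy, above the separated molecules. The first single point returns a barrier of 32.2 kcal/mol at B3LYP/def2-SVP//B3LYP-D3(BJ)/def2-SVP in the gas phase, in electronic energy, above the separated molecules. The second, with its other basis set, comes to a barrier of 20.7 kcal/mol at B3LYP-D3(BJ)/6-31G(d)//B3LYP-D3(BJ)/def2-SVP in the gas phase, in electronic energy, above the separated molecules. The third yields a barrier of 18.5 kcal/mol at PBE0-D3(BJ)/def2-SVP//B3LYP-D3(BJ)/def2-SVP in the gas phase, in electronic energy, above the separated molecules. The fourth closes the series with a barrier of 23.5 kcal/mol at M06-2X/6-311+G(d,p)//B3LYP-D3(BJ)/def2-SVP in the gas phase, in electronic energy, above the separated molecules.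

The two ends of the reaction remain, the triazine and the alkyne on one side, the substituted pyridine and dinitrogen on the other. The reference point here is a -96.6 kcal/mol reaction energy at B3LYP-D3(BJ)/def2-SVP in the gas phase, in electronic energy, between the separate, relaxed molecules of the two sides. The first single point returns a -92.4 kcal/mol reaction energy at B3LYP/def2-SVP//B3LYP-D3(BJ)/def2-SVP in the gas phase, in electronic energy, between the separate, relaxed molecules of the two sides. The second comes to a -97.0 kcal/mol reaction energy at B3LYP-D3(BJ)/6-31G(d)//B3LYP-D3(BJ)/def2-SVP in the gas phase, in electronic energy, between the separate, relaxed molecules of the two sides. The third yields a -98.3 kcal/mol reaction energy at PBE0-D3(BJ)/def2-SVP//B3LYP-D3(BJ)/def2-SVP in the gas phase, in electronic energy, between the separate, relaxed molecules of the two sides. The fourth closes the series with a -98.6 kcal/mol reaction energy at M06-2X/6-311+G(d,p)//B3LYP-D3(BJ)/def2-SVP in the gas phase, in electronic energy, between the separate, relaxed molecules of the two sides.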